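The ring of atoms in which the bonds change comes first. I write the reaction down: `C[C:3]1=[N+:7]([O-:2])CCC1.C[C:5]([N+](=O)[O-])=[CH2:9]>>C[C@:3]12CCC[N:7]1[O:2][C@@:5](C)([N+](=O)[O-])[CH2:9]2`. Five atoms make that ring: C3, N7, O2, C5 and C9. As drawn, from left to right, this step is a 1,3-dipolar cycloaddition of a nitrone to an alkene. Now I read the structures. C3 carries a methyl group. C5 carries a methyl group and the nitro group. C9 is a methylene end. Two bonds form: C3-C9 and O2-C5. C3-N7 drops to a single bond, and C9-C5 drops to a single bond. The transition state is endo, with nitro as the reference group.

I have three questions. How high is the barrier? How does it move from one kind of energy to the next? From where do I count it?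

I fix the convention now: energies are given in electronic energy at ωB97M-V/def2-TZVP//B3LYP-D3(BJ)/def2-SVP in the gas phase and a barrier is counted from the separated molecules, unless something else is named. I begin with the bare electronic energy. Here the step has a 7.2 kcal/mol barrier above the separated molecules, in electronic energy at ωB97M-V/def2-TZVP//B3LYP-D3(BJ)/def2-SVP in the gas phase.

Now I go through the kinds of energy, one at a time, and I keep the separated molecules as my zero. Zero-point energy is the vibrational energy that a molecule keeps even in its lowest state. With that term included, the step has a 9.0 kcal/mol barrier above the separated molecules, in electronic energy with zero-point energy at ωB97M-V/def2-TZVP//B3LYP-D3(BJ)/def2-SVP in the gas phase. Enthalpy is my next stop, and there I find an 8.1 kcal/mol barrier above the separated molecules, in enthalpy at ωB97M-V/def2-TZVP//B3LYP-D3(BJ)/def2-SVP in the gas phase. Going from electronic energy to enthalpy at B3LYP-D3(BJ)/def2-SVP in the gas phase moves the barrier, counted from the separated molecules, by 0.9 kcal/mol: the two values count as about the same.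

Free energy comes next, and the step shows a 23.4 kcal/mol barrier above the separated molecules, in free energy (harmonic, 1 atm) at ωB97M-V/def2-TZVP//B3LYP-D3(BJ)/def2-SVP in the gas phase. Going from electronic energy to free energy (harmonic, 1 atm) at B3LYP-D3(BJ)/def2-SVP in the gas phase raises the barrier, counted from the separated molecules, by 16.2 kcal/mol. I turn to the treatment of the low modes and write down a 23.3 kcal/mol barrier above the separated molecules, in free energy (low modes after Grimme, 1 atm) at ωB97M-V/def2-TZVP//B3LYP-D3(BJ)/def2-SVP in the gas phase. I go back and switch the standard state alone, which brings a 21.5 kcal/mol barrier above the separated molecules, in free energy (harmonic, 1 M) at ωB97M-V/def2-TZVP//B3LYP-D3(BJ)/def2-SVP in the gas phase. With both switches made, I have a 21.4 kcal/mol barrier above the separated molecules, in free energy (low modes after Grimme, 1 M) at ωB97M-V/def2-TZVP//B3LYP-D3(BJ)/def2-SVP in the gas phase.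

Now the third question. Up to here I counted from the separated molecules. The two partners also form a complex, and that minimum stands at the reactant end of the path. Counted from this complex, the step has a 17.5 kcal/mol barrier above the complex of the two partners, in electronic energy at ωB97M-V/def2-TZVP//B3LYP-D3(BJ)/def2-SVP in the gas phase. In free energy, the same complex gives a 21.4 kcal/mol barrier above the complex of the two partners, in free energy (harmonic, 1 atm) at ωB97M-V/def2-TZVP//B3LYP-D3(BJ)/def2-SVP in the gas phase.

How wide is the gap between the two zeros? I settle that next. Counted from the complex of the two partners the barrier in electronic energy at B3LYP-D3(BJ)/def2-SVP in the gas phase is 14.4 kcal/mol higher than counted from the separated molecules. The depth of the complex is no sharp number here: in a double-zeta basis close partners borrow each other's basis functions, and that lowers both the complex and the transition state by a few kcal/mol against the separated molecules.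

Where does the step lead? I close with the two ends of the path.

The step has a reaction energy that comes to -22.5 kcal/mol between the minima at the two ends of the path, in electronic energy at ωB97M-V/def2-TZVP//B3LYP-D3(BJ)/def2-SVP in the gas phase.

The path shows a reaction energy that comes to -13.8 kcal/mol between the minima at the two ends of the path, in electronic energy at B3LYP-D3(BJ)/def2-SVP in the gas phase.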